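For `CC(C)(C)[CH:2]=[C:1]=O.CC(F)=[C:6]=[O:4]>>C/C(F)=[C:6]1/[C@H:2](C(C)(C)C)[C:1](=O)[O:4]1`, what happens at C2-C6, C1-O4, C2-C1 and C6-O4, and what barrier does the calculation give for the step? As drawn, from left to right, this step is a [2+2] cycloaddition of two ketenes to a 4-alkylidene beta-lactone (the diketene type).

Two bonds form, C2-C6 and C1-O4, and each of them joins an atom of one ketene to an atom of the other. C2-C1 drops to a single bond. C6-O4 drops to a single bond.

The atoms of these bonds are read off the two reactants. In the tert-butyl ketene `CC(C)(C)[CH:2]=[C:1]=O`, C1 is the central carbon of the ketene unit, with one double bond to C2 and one to an unlabelled oxygen. C2 is the outer carbon of that unit and carries one hydrogen and a tert-butyl group. In the second ketene, `CC(F)=[C:6]=[O:4]`, C6 is the central carbon, with one double bond to O4 and one to an unlabelled carbon. That unlabelled carbon carries a fluorine and a methyl group, and O4 is the ketene oxygen.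

The new C2-C6 bond therefore links the outer carbon of the tert-butyl ketene to the central carbon of its partner. The new C1-O4 bond links the central carbon of the tert-butyl ketene to the oxygen of that partner.

The product `C/C(F)=[C:6]1\[O:4][C:1](=O)[C@H:2]1C(C)(C)C` holds a four-membered ring of C2, C1, O4 and C6, with O4 as the ring oxygen. In it C1 bears the carbonyl oxygen and C6 bears an exocyclic double bond to the carbon with fluorine and methyl. C2 bears the hydrogen and the tert-butyl group and is drawn as a stereocentre.

Counted from the separated molecules: electronic energies, gas phase, geometries from B3LYP-D3(BJ)/def2-SVP throughout. From M06-2X/def2-TZVP to ωB97M-V/def2-TZVP this step's barrier goes from 10.0 kcal/mol to 9.5 kcal/mol: by -0.5 kcal/mol. In its class, 266 steps computed alike, the same change comes to -0.9 kcal/mol in the median and to between -1.8 kcal/mol and -0.3 kcal/mol in eight of ten: this step lies inside that span. A next step of this class computed alike: its barrier at M06-2X/def2-TZVP plus the class's median, give or take 0.9 kcal/mol, is what to expect at ωB97M-V/def2-TZVP: it held in eight of ten or more of these steps. Tried on this step: 9.1 kcal/mol expected, 9.5 kcal/mol found at ωB97M-V/def2-TZVP: off by 0.4 kcal/mol, inside the allowance.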